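`C[S:6][O:9][C@@H:3](c1cccc(F)c1)[C:4]#[CH:8]`

C3 carries a meta-fluorophenyl ring, one hydrogen and O9, and it is joined to C4 of a terminal alkyne. C8 is the end of that alkyne and carries its one hydrogen. O9 links C3 to S6, and S6 carries a methyl group. Along the chain, S6 reaches C8 through O9, C3 and C4. The fluorine stands meta to C3 on the ring. The whole step with its labels: `C[S:6][O:9][C@@H:3](c1cccc(F)c1)[C:4]#[CH:8]>>C[S@@:6]([CH:8]=[C:4]=[CH:3]c1cccc(F)c1)=[O:9]`.

Reading the two ends against each other: C8-S6 forms and C3-O9 breaks. C4-C3 rises to a double bond, O9-S6 rises to a double bond, and C8-C4 goes from triple to double, so the product is an allene with a sulfoxide on C8. S6 keeps its methyl group, C3 keeps the ring and its hydrogen, and C8 keeps its hydrogen. The reactant has its drawn stereocentre at C3; the product has it at S6. At the transition state the reacting atoms S6, O9, C3, C4 and C8 form a ring of five atoms.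

What would one expect from this? A cyclic array like this should mean a pericyclic shift in one stage, with a single transition state and no intermediate. The forecaster judged that the transition state would be central, since the propargylic unit would need substantial reorganisation to let the sulfur reach C8. The forecaster argued that the aryl ring would delocalise developing electron deficiency at C3 as the carbon-oxygen bond stretched. The forecaster reasoned that the sulfur lone pair would push electron density toward C8 only once the triple bond began to bend. It concluded that C3-O9 would change earlier, with C8-S6 trailing within the same stage. The forecaster thought that the aryl ring would also lower the cost of loosening the carbon-oxygen bond, and it based its barrier on that.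

Before any numbers, the ground rules: barriers are counted from the minimum at the reactant end of the path; unless something else is named they are given in electronic energy, in the gas phase, at B3LYP-D3(BJ)/def2-SVP. And for the bonds, the bond orders are of Wiberg's kind, in the IAO basis.

Now along the path. Start with the new contact to sulfur and the old bond to oxygen, the two that the drawing says must form and break. At 25% of the stretch of the path in which the bonds change the electronic energy at B3LYP-D3(BJ)/def2-SVP in the gas phase is 16.2 kcal/mol above the minimum at the reactant end of the path, with C8-S6 at 2.72 Å (bond order 0.13), C3-O9 at 1.71 Å (0.66).

Where does the transition state lie? The transition state comes at 38% of the stretch of the path in which the bonds change. The blind forecast that the transition state would be central holds: judged by how far the bond changes have come, the transition state is central.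

How high is that saddle point? The calculation finds an 18.4 kcal/mol barrier in electronic energy above the minimum at the reactant end of the path at B3LYP-D3(BJ)/def2-SVP in the gas phase. Next to it belongs a 22.0 kcal/mol barrier in electronic energy above the minimum at the reactant end of the path at ωB97M-V/def2-TZVP//B3LYP-D3(BJ)/def2-SVP in the gas phase. On the height, the blind forecast of 22.0 kcal/mol for the barrier in electronic energy above the minimum at the reactant end of the path at B3LYP-D3(BJ)/def2-SVP in the gas phase came out 3.6 kcal/mol too high.

Do the two bonds move together or one after the other? C3-O9 reaches half of its change at 35% of the stretch of the path in which the bonds change, and C8-S6 reaches half of its change at 53% of that stretch. C3-O9 is further along than C8-S6 at the transition state. As to the sequence, the blind forecast that C3-O9 would change before C8-S6 along the path has the numbers leaning in its favour: they put C3-O9 ahead, though not by enough on every measure for a firm call.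

The forecast that the path would run in one stage holds: the path runs in one stage.

The last stop is the product end of the stretch, with the same two bonds to read. At 98% of the stretch of the path in which the bonds change the electronic energy at B3LYP-D3(BJ)/def2-SVP in the gas phase is 6.3 kcal/mol above the minimum at the reactant end of the path, with C8-S6 at 1.90 Å (bond order 0.75), C3-O9 at 2.71 Å (0.05).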